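Student: Where along the path of this addition does the top of the hill lie, and how high is it?

Let us start with what the drawings show. The two partners are `O[C:4](O)=[O:1]` and `C/[CH:9]=[CH:8]/[OH:3]`. C4 is a carbonyl carbon that carries two hydroxyl groups besides its double bond to O1. In the other partner, C9 bears a methyl group and is doubly bonded to C8, and C8 carries the hydroxyl group made of O3 and H3. The product is `C[CH:9]([C:4](O)(O)[OH:1])[CH:8]=[O:3]`. Reading one drawing against the other gives the list of changes. C4-C9 forms. O1-H3 forms. O3-H3 breaks. C9-C8 drops to a single bond, C8-O3 rises to a double bond, and C4-O1 drops to a single bond. The six reacting atoms O1, H3, O3, C8, C9 and C4 form a ring at the transition state.

A forecaster who saw only these structures made four guesses. The forecaster reasoned that the two hydroxyl groups on C4 feed electron density into the carbonyl group and make it a sluggish electrophile. It reasoned that turning planar C4 into a tetrahedral carbon with three hydroxyl groups would cost stabilization. The forecaster thought the enol only a middling nucleophile, so it expected a high barrier. It expected the step to be uphill, so the transition state should come late. The forecaster pictured the carbon-carbon bond developing first, and it thought the proton would respond afterwards. Within that response it expected O3-H3 to loosen before O1-H3 is made. The forecaster concluded that the path would therefore show two stages.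

Now follow the path itself. Two conventions come beforehand: bond orders are Wiberg bond orders in the IAO basis, and unless something else is named, an energy here is an electronic energy at B3LYP-D3(BJ)/def2-SVP in the gas phase, and a barrier is counted from the complex of the two partners.

Look at the proton H3 between its two oxygens, and at the distance from C4 to C9, at the top of the hill: 47% into the stretch of the path in which the bonds change, the electronic energy at B3LYP-D3(BJ)/def2-SVP in the gas phase stands at 27.5 kcal/mol above the complex of the two partners; C4-C9 is 2.09 Å long (bond order 0.39), O1-H3 is 1.18 Å long (0.46), O3-H3 is 1.23 Å long (0.40). As for the two bonds of the proton there, at the transition state, O1-H3 and O3-H3 are about equally far along. On the sequence of these two: the blind forecast that O3-H3 would change before O1-H3 along the path stays open: the calculation does not settle it. On the place of the summit, the transition state lies at 47% of the stretch of the path in which the bonds change, and the blind forecast that the transition state would be late does not hold: judged by how far the bond changes have come, the transition state is central.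

How high is it? The calculation gives a 27.5 kcal/mol barrier in electronic energy above the complex of the two partners at B3LYP-D3(BJ)/def2-SVP in the gas phase. A single-point calculation on the same geometry gives a 31.5 kcal/mol barrier in electronic energy above the complex of the two partners at ωB97M-V/def2-TZVP//B3LYP-D3(BJ)/def2-SVP in the gas phase. On the height, the blind forecast of 28.0 kcal/mol for the barrier in electronic energy above the complex of the two partners at B3LYP-D3(BJ)/def2-SVP in the gas phase came out 0.5 kcal/mol too high, which counts as a hit.

Next, go to the product end and look at the same three bonds again, with H3 now to be sought on O1. The calculation finds that 98% into the stretch of the path in which the bonds change, the electronic energy at B3LYP-D3(BJ)/def2-SVP in the gas phase stands at 8.6 kcal/mol above the complex of the two partners; C4-C9 is 1.64 Å long (bond order 0.86), O1-H3 is 0.98 Å long (0.75), O3-H3 is 1.66 Å long (0.11).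

What remains is the shape of the whole path: the blind forecast that the path would run in two stages does not hold: along the path the bonds change in one stage.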